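Question: for the step `C[C:8](C)=[N:5][CH2:2]C>>C[C:8](C)=[NH+:5][CH-:2]C`, in which H2 leaves C2 and is taken up by N5, how high is the barrier, how long are the two changing bonds to H2 at the saddle point, and what does the transition state look like?

The forecaster thought at once of the small ring that C2, N5 and H2 would have to form. It reasoned that a hydrogen held between two neighbouring atoms should find poor orbital overlap, so the barrier should be high. The forecaster judged the product, which is drawn with a positive charge on N5 and a negative one on C2, to be costly. It expected nothing to support the negative end apart from delocalisation over C2, N5 and C8. The forecaster argued that the methyl groups on C8 might help that carbon somewhat, while the methyl group on C2 should do nothing useful for the negative charge. It assumed that the way back would need the same three-centre arrangement and should therefore have a cost of its own. The forecaster reasoned that the forward barrier should be the energy of the product plus that cost. Because the step was expected to be strongly endothermic, the forecaster concluded that the transition state should be late. The breaking C2-H2 bond should then be strongly stretched, and the forming N5-H2 bond should be close to a normal bond between nitrogen and hydrogen. The forecaster pictured a bridging hydrogen, so that neither distance would become very long, with the hydrogen expected to sit nearer to nitrogen.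

The energies are electronic energies at B3LYP-D3/TZVP in the gas phase, each side as the set optimised it: the energies and the saddle point come from the RGD1 data set, which assigned the saddle point to this reaction with a trained classifier and reports no path followed from it at a DFT level. Ours are the bond orders (Wiberg, IAO basis) and the IAO charges, at B3LYP-D3(BJ)/def2-SVP on the set's geometries.

The geometry comes first. At the saddle point the reacting atoms form a ring of three atoms. The optimised structure has N5-H2 measuring 1.15 Å at the transition state. For this forming bond, the forecast of 1.15 Å for N5-H2 came out exactly right, which counts as a hit. The partner bond is found with C2-H2 measuring 1.45 Å. The forecast of 1.45 Å for C2-H2 came out exactly right, which counts as a hit.

The bond orders describe the same picture in another way. The calculation assigns an N5-H2 bond order of 0.56 and a C2-H2 bond order of 0.32. As shares of the change between reactant and product: N5-H2 has made 64% of its change in bond order, and C2-H2 has made 66% of its change in bond order. Averaged, the two forming and breaking bonds have made 65% of their change in bond order on average. On the look of the transition state: the blind forecast that the transition state would be late holds: the saddle point is late.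

The energies complete the answer. The product stands at a 32.9 kcal/mol reaction energy. The way back has a reverse barrier of 38.1 kcal/mol above the product. In the forward direction the calculation finds a 71.0 kcal/mol barrier above the reactant. As to that height, the blind forecast of 70.0 kcal/mol for the barrier came out 1.0 kcal/mol too low, which counts as a hit.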